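`[BH3-:9][NH3+:7].C1CC([N:1]=[CH2:3])C1`

Start at the reacting atoms: N1 sits on a ring carbon, and C3 is a bare methylene end, double-bonded to N1. Drawn in full, the step is `[BH3-:9][NH3+:7].C1CC([N:1]=[CH2:3])C1>>[BH2:9][NH2:7].C1CC([NH:1][CH3:3])C1`. As drawn, from left to right, this step is a transfer of two hydrogens from an amine borane to an imine. Left side, for my notes: the amine borane has a formal negative charge on B9 and a formal positive charge on N7, and the imine's ring has four carbons. Right side: two neutral molecules. One is B9 bonded to N7, with two hydrogens on each. The other is the amine made from the imine: N1 now holds the former H7, the ring carbon and C3, and C3 is a methyl carbon with the former H9 as its third hydrogen. H7-N1 and H9-C3 are the new bonds; H7-N7 and B9-H9 are gone. C3-N1 drops to a single bond. Both levels are run on one set of geometries, from B3LYP-D3(BJ)/def2-SVP; all energies are electronic energies in the gas phase; by reaction energy is meant the difference between the separate, relaxed molecules of the two sides. For this step the calculation gives a reaction energy of -32.7 kcal/mol at M06-2X/def2-TZVP and of -31.4 kcal/mol at ωB97M-V/def2-TZVP: a shift of +1.3 kcal/mol. Over 127 counted steps of this class, the shift has its median at +1.2 kcal/mol; +0.8 kcal/mol to +1.6 kcal/mol holds eight of ten; among those counted, this step lies inside that span. With a further step of this class in hand, its reaction energy at M06-2X/def2-TZVP plus 1.2 kcal/mol stands for the one at ωB97M-V/def2-TZVP, allowing 0.4 kcal/mol (how far the span above reaches from its median); what the margin covers is the shift's spread among the counted steps, not the error of either level. Worked on this step, -32.7 kcal/mol plus 1.2 kcal/mol makes -31.5 kcal/mol, where ωB97M-V/def2-TZVP gives -31.4 kcal/mol, a gap of 0.1 kcal/mol, inside the margin.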